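A: The forecaster's first thought on `n1nn(cc1CNc1[c:8]([cH:2][c:6](Br)cc1)NC(c1/c(=N/[H])oc2ccccc2c1)=O)Cc1ccccc1.[CH3:5]>>c1(cn(Cc2ccccc2)nn1)CNC1=[C:8](NC(c2cc3c(o/c2=N\[H])cccc3)=O)[C@H:2]([C:6](Br)C=C1)[CH3:5]` was that the methyl radical would add to a ring carbon and the ring would stop being aromatic. What happens here is an addition of a small carbon radical to a carbon of a six-membered aromatic ring.

B: What do the drawn structures show around the attacked carbon?

A: C2 carries a hydrogen and stands between C8, which bears the amide nitrogen, and C6, which bears the bromine. In the product C2-C5 forms, and C2-C6 and C8-C2 each drop to a single bond.

B: Where did the forecaster put the unpaired electron?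

A: The forecaster expected the spin to spread onto C8, C6 and the ring methine para to C2. It reasoned that the amide nitrogen and the bromine should each give that spin some stabilisation.

B: And how high did it go for the barrier?

A: The forecaster judged that polar effects should be small, since the methyl radical is nearly neutral. It thought that the substituents should lower the electronic part slightly. It reasoned that the main cost would be joining two separated species into one at standard pressure.

B: What about the geometry at the top?

A: The forecaster reasoned that a moderately exothermic step should have an early transition state. It expected a long forming bond there.

B: Now the calculation.

A: Gas-phase free energy (298 K, 1 atm, Grimme's treatment of low modes) is meant, counted from the separate molecules. Both energies and geometries are those of a neural network potential, OrbMol v2.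

B: How high is the step, then?

A: The calculation arrives at a barrier of 17.8 kcal/mol. The blind forecast of 16.5 kcal/mol for the barrier turned out 1.3 kcal/mol too low. A single starting conformer stands behind the barrier.

B: And the balance between the two sides?

A: This step carries a -5.1 kcal/mol reaction energy between the isolated, relaxed molecules of both sides.

B: What do the ring bonds look like?

A: Drawn aromatic, the ring has C2-C6 at 1.39 Å in the path's first minimum and C8-C2 at 1.39 Å at the reactant end. Next come C2-C6 at 1.41 Å in the transition structure and C8-C2 at 1.41 Å at the transition state. Then stand C2-C6 at 1.50 Å at the product end, C8-C2 at 1.50 Å at the product end and C2-C5 at 1.54 Å at the product end of the path.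

B: What of C2-C5 at the top?

A: The computed structure has a C2-C5 separation of 2.19 Å at the transition state. The guess of 2.30 Å for C2-C5 turned out 0.11 Å too long. The potential was built to copy ωB97M-V in def2-TZVPD. To match DFT on steps of this kind, the energy of the separated reactants was raised by four tenths of a kcal/mol.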